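In `C[C:5]#[N+:6][CH2-:2]`, a methyl group sits on C5, and C5 is triple-bonded to N6. N6 carries the formal positive charge and is singly bonded to C2, a methylene carbon with the formal negative charge. C2 bears two hydrogens and no other substituent. This reactant is thus an open chain of three heavy atoms, C5, N6 and C2, with a methyl group on one end and hydrogen alone on the other. The partner, `C[C:4]([N+](=O)[O-])=[CH2:1]`, has a carbon-carbon double bond between C4 and C1. C4 bears a methyl group and a nitro group, the latter attached through its nitrogen, while C1 is an unsubstituted methylene end. Both substituents of this reactant stand on the same carbon.

The two molecules join at both ends of the chain. The new bond C5-C4 forms between the two substituted carbons, the new bond C2-C1 forms between the two methylene carbons, and in the same step C4-C1 drops to a single bond.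

The product, `C[C:5]1=[N:6][CH2:2][CH2:1][C@@:4]1(C)[N+](=O)[O-]`, is a five-membered ring of four carbons and one nitrogen. Going round it, the ring runs C5, N6, C2, C1, C4 and back to C5. The one double bond of the ring joins C5 to N6, and C5 keeps its methyl group. C2 and C1 are now neighbouring ring methylene groups. C4 keeps both its methyl group and its nitro group, has no hydrogen, and is the one stereocentre of the product, drawn in a single configuration. The two methyl groups thus end up on adjacent ring atoms, C5 and C4, and the nitro group, unchanged as drawn, stays bonded to C4.

A card of this reaction's class is counted over 36 reactions that we have computed ourselves, each with a path that joins its two ends; each is, as drawn, a 1,3-dipolar cycloaddition of a nitrile ylide to an alkene; all of them are computed here along the path that bonds the substituted carbon of the alkene to the nitrile carbon of the dipole, and pair a nitrile ylide with a 1,1-disubstituted alkene or a monosubstituted alkene. The level is ωB97M-V/def2-TZVP//B3LYP-D3(BJ)/def2-SVP in the gas phase, the energies are electronic, and a barrier counts from the separated molecules. On the card the middle eight tenths of the barriers run from 0.2 kcal/mol to 10.2 kcal/mol, around a median of 4.7 kcal/mol. Tried on its own members, each left out in turn, the median of the others misses the calculated barrier by 3.7 kcal/mol on the mean; 22% of these estimates lie within two kcal/mol. This reaction's own estimate, made without it, is 4.9 kcal/mol. Computed for this reaction itself, the barrier is -1.2 kcal/mol. This barrier lies under the lower end of the span in which eight of ten of the card's barriers lie. The estimate is 6.1 kcal/mol too high; this miss is larger than the card's mean error, 3.7 kcal/mol. At the saddle point, for C5-C4 the card's middle eight tenths run from 2.39 Å to 2.56 Å, the card's estimate is 2.48 Å, the calculated length 2.56 Å; for C2-C1 the card's middle eight tenths run from 2.36 Å to 2.51 Å, the card's estimate is 2.44 Å, the calculated length 2.50 Å. Judged by how far the bond changes have come, the transition state is early.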